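On the board we draw `N[O:8][CH3:2].C[CH:7]=[CH2:6]>>C[CH:7]([CH2:6][O:8]N)[CH3:2]` and then `C[CH2:5]C.O=[C:12]1CCC[NH:4]1>>C[CH:5](C)[C:12](=O)CCC[NH2:4]`: the first reaction and the second reaction. Across the series of energies we are about to write down, how far apart stand the barrier for methoxyamine adding its methyl carbon and its oxygen across the double bond of propene and the barrier for propane adding a carbon-hydrogen bond across the carbon-nitrogen bond of the ring amide pyrrolidinone, at the start of that series and at its end?

We take the first reaction atom by atom. Methoxyamine is a short chain: a methyl carbon, C2, is bonded to the oxygen O8, and O8 is bonded in turn to an amino nitrogen. The other starting material is propene, with a methyl group on C7 and a double bond from C7 to the terminal methylene carbon C6. Now we trace the labels across the arrow. C2-O8 breaks. C2-C7 forms, and O8-C6 forms. C7-C6 drops to a single bond. The bond from O8 to the nitrogen appears on both sides of the arrow.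

What stands at the end is a saturated, branched chain that was absent at the start. C7 carries two methyl groups, its own and the one that came from methoxyamine, and it is bonded to C6, a methylene carbon that now holds O8 with its amino group. The methyl group has gone to the inner carbon of the former double bond, and the oxygen to the terminal one. Every hydrogen of the first reaction stays on the atom that bears it in the drawing: on the methyl groups, on the amino nitrogen, on C7 and on C6.

Turning to the second reaction, propane is a three-carbon chain, and its central carbon C5 carries two methyl groups and the hydrogen H5, named here. Pyrrolidinone is a five-membered ring of four carbons and one nitrogen. Its carbonyl carbon C12 is bonded to the ring nitrogen N4, which holds one hydrogen, and three methylene carbons run round the ring from C12 back to N4. Across this arrow, C5-H5 breaks and C12-N4 breaks. C5-C12 forms, and N4-H5 forms.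

What stands at the end here is an open chain, with the ring gone. C12 is now a ketone carbon, its oxygen still on it, bonded to C5 on one side and to the three methylene carbons on the other. That chain ends at N4, now an amino group that carries the former H5 beside the hydrogen it had from the start. The hydrogens on propane's methyl groups and on the ring's methylene carbons stay where they are drawn.

Now we read the two drawings across. In each reaction the reacting atoms form a ring of four atoms at the transition state. In the first reaction these are C2, O8, C6 and C7. In the second reaction they are C5, H5, N4 and C12. Two bonds form in each reaction, and one of them in each joins carbon to carbon. One bond breaks in the first reaction and two in the second. The first reaction has a carbon-carbon double bond that ends single, and no ring anywhere in its drawing; the second has a ring that opens, and a carbonyl group on both sides of its arrow. In the first reaction a methyl carbon passes from oxygen to carbon, and in the second reaction a hydrogen passes from carbon to nitrogen.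

Setting the carbon-oxygen cleavage in methoxyamine beside the ring opening of pyrrolidinone, we note that in the second reaction a hydrogen is among the atoms whose bonds form or break, in the first reaction none is; both start from two molecules and end as one; the two are paired because their electronic barriers lie within 5.0 kcal/mol, their heavy atoms within three, they share no molecule and are not of one class. All barriers here stand at ωB97M-V/def2-TZVP on geometries from B3LYP-D3(BJ)/def2-SVP in the gas phase; each barrier is counted from the separated molecules. Temperature 298.15 K; zero-point and thermal terms from a frequency calculation at B3LYP-D3(BJ)/def2-SVP. The first reaction's barrier in kcal/mol: electronic energy 78.9; with zero-point energy 78.1; enthalpy 77.6; free energy (harmonic, 1 atm) 89.7; free energy (low modes after Grimme, 1 M) 88.0. The second reaction's barrier in kcal/mol: electronic energy 79.7; with zero-point energy 77.2; enthalpy 76.8; free energy (harmonic, 1 atm) 89.1; free energy (low modes after Grimme, 1 M) 87.6. At 298.15 K a move of the standard state from 1 atm to 1 M takes 1.9 kcal/mol (RT ln 24.46) off both free-energy barriers: two molecules become one saddle point in each reaction. The low modes' treatment after Grimme moves the first reaction's barrier by +0.2 and the second's by +0.4 kcal/mol in the last step, apart from the standard state. The two barriers lie within 1.0 kcal/mol of each other at both ends of the series, in electronic energy and in free energy (low modes after Grimme, 1 M). Zero-point energy gives +1.7, the step to enthalpy -0.1, the step to free energy -0.2 and the last step -0.2 kcal/mol to the first reaction's barrier less the second's: in sum +1.2 kcal/mol, from -0.8 kcal/mol in electronic energy to +0.4 kcal/mol in free energy (low modes after Grimme, 1 M); a plus raises the first reaction's barrier against the second's. Of the four steps zero-point energy moves the gap most; in 57 of every 100 pairs of this kind (a hydrogen at the changing bonds in one reaction alone; both from two molecules to one) chosen as this one is, computed alike, in which one step leads at all, the same step leads. Zero-point energy shifts the second reaction's barrier by -2.5 and the first reaction's by -0.8 kcal/mol; the lower of the two steps is the second reaction's. In the second reaction as drawn, C5-H5 sits in propane, on the central carbon that carries both methyl groups. Counted off the drawings, the first reaction has eleven bonds to hydrogen at its start and the second fifteen. Above 2,500 cm-1 the first reaction has eleven modes in the two separate molecules and eleven at the saddle point, the second fifteen and fourteen; in both the first count equals the number of bonds to hydrogen atoms; in the second reaction one bond to hydrogen breaks, C5-H5, and one such mode is missing at the saddle point; in the first reaction none breaks and none is missing. The first reaction's zero-point step has +0.4 from the modes above 2,500 cm-1 and -1.2 kcal/mol from all other modes together, the second's -4.9 and +2.4 kcal/mol: the part of the modes above 2,500 cm-1 is the lower in the second reaction. The zero-point step is the lower where a hydrogen is among the atoms whose bonds form or break, as in 67 of 100 pairs of this kind; here every pair of the kind is counted, whichever step leads, and only the two zero-point steps are compared. Stretches of bonds to hydrogen make up the modes above 2,500 cm-1; the second reaction's saddle point has one such stretch fewer than the two separate molecules, that of the bond to hydrogen that breaks, and that stretch's zero-point energy comes off the barrier; the modes above 2,500 cm-1 put 5.3 kcal/mol between the two zero-point steps, and all other modes together close 3.6 kcal/mol of that gap again.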